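Exam question: which bonds change in the step `[CH:5]#[N+:4][O-:2].O=C(Oc1ccccc1)[CH:6]=[CH2:7]>>O=C(Oc1ccccc1)[C@@H:6]1[CH:5]=[N:4][O:2][CH2:7]1`, and how high is its barrier?

The bonds change in a ring of five atoms at the saddle point: C5, N4 and O2 come from the nitrile oxide `[CH:5]#[N+:4][O-:2]`, and C6 and C7 come from phenyl acrylate `[CH2:7]=[CH:6]C(=O)Oc1ccccc1`. The nitrile oxide is drawn as a chain of three heavy atoms. C5 carries one hydrogen and a triple bond to N4, N4 carries a positive formal charge, and O2, singly bonded to N4, carries a negative formal charge. The two ends of this chain, C5 and O2, are the atoms that bond to the other partner. In phenyl acrylate a double bond joins C6 and C7. C6 bears the ester group, whose single-bonded oxygen carries a phenyl ring, and C7 is a methylene end.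

Two bonds form in this step. C5-C6 forms between the nitrile oxide carbon and the carbon that bears the ester group. O2-C7 forms between the oxygen and the methylene end. The ester group therefore stands next to C5 in the product, and the methylene carbon stands next to O2. C5-N4 drops to a double bond, and C6-C7 drops to a single bond. N4-O2 is drawn as a single bond on both sides, and N4 and O2 carry no formal charge in the product. The product `O=C(Oc1ccccc1)[C@@H:6]1[CH:5]=[N:4][O:2][CH2:7]1` is a five-membered ring, and C6 is a stereocentre in it, drawn with one configuration. None of the bonds of the ester group or the phenyl ring changes. In the transition state of this step, the ester carbonyl group is s-trans to the reacting C6-C7 double bond. That leaves the height of the barrier.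

Energies are electronic, at B3LYP-D3(BJ)/def2-SVP; the barrier is counted from the complex of the two partners; each number in a solvent rests on single points at the gas-phase geometries and is set against the gas phase; 0.5 kcal/mol or less counts as about the same. For this step the calculation gives a barrier of 15.6 kcal/mol in the gas phase. The conductor-like model lowers the barrier by 0.3 kcal/mol in acetonitrile and lowers it by 0.1 kcal/mol in toluene: both count as about the same as in the gas phase. SMD lowers the barrier by 0.7 kcal/mol in acetonitrile and lowers it by 0.3 kcal/mol in toluene: the second counts as about the same as in the gas phase. The hydrogen on C5 stays on C5 in the product. Which of the two continuum models is used, the conductor-like one or SMD, moves the barrier by no more than 0.5 kcal/mol for either solvent. In the product O2 is bonded to N4 and C7. The charges are IAO charges. The labelled atoms are C5, N4 and O2 of the nitrile oxide and C6 and C7 of the acrylate; at them C5-C6 and O2-C7 form, C5-N4 drops to a double bond and C6-C7 drops to a single bond. Signs aside, the labelled atoms bear 0.22 e less charge at the transition state than at the reactant end of the path. Of every 100 steps computed alike whose labelled atoms bear over 0.10 e less charge, signs aside, at the transition state, acetonitrile in the conductor-like model lowers the barrier in 31, leaves it about the same in 36 and raises it in 33: this step is one of the 36 with about the same barrier; in SMD acetonitrile lowers this step's barrier.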